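`CS[C:9](=[S:1])[O:3][C@@H:5](C)[CH2:2]C#N`

Look first at what is drawn, and you will see that C9 carries a methylthio group, the thiocarbonyl sulfur S1 and the oxygen O3. From O3 you reach C5, which bears a methyl group, and next to C5 stands C2, which bears the cyano group and the hydrogen H2. Here is the step in front of you: `CS[C:9](=[S:1])[O:3][C@@H:5](C)[CH2:2]C#N>>CS[C:9]([SH:1])=[O:3].C/[CH:5]=[CH:2]\C#N`. As drawn, from left to right, this step is a Chugaev elimination.

Which bonds must change? H2-S1 forms, while H2-C2 and C5-O3 break. In the products as drawn, C2-C5 is a double bond, O3-C9 is a double bond and C9-S1 is a single bond, with the former H2 now on S1. At the transition state the reacting atoms form a ring of six atoms.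

What might you reason from these groups alone? The forecaster reasoned that the cyano group on C2 would make H2 acidic. The methyl group on C5 was thought to ease the stretching of C5-O3. The forecaster expected the transfer of H2 to the soft sulfur S1 to run ahead of the heavy-atom scission. It reasoned that the cyano group would enhance that asymmetry. The forecaster concluded that H2-C2 should change before C5-O3. The forecaster thought that forming the cis alkene would raise the barrier, while the cyano group would lower it. The forecaster judged that the transition state would be central and that the path would run in a single stage.

Now you can walk along the path. Energies are given in electronic energy at B3LYP-D3(BJ)/def2-SVP in the gas phase, unless something else is named, and a barrier is counted from the minimum at the reactant end of the path. By bond order is meant the Wiberg bond order in the IAO basis.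

For H2 between S1 and C2, and for C5-O3, 50% into the stretch of the path in which the bonds change, the electronic energy at B3LYP-D3(BJ)/def2-SVP in the gas phase stands at 35.8 kcal/mol above the minimum at the reactant end of the path; H2-S1 is 1.80 Å long (bond order 0.30), H2-C2 is 1.22 Å long (0.59), C5-O3 is 1.98 Å long (0.42).

Where does the transition state lie? The transition state lies at 54% of the stretch of the path in which the bonds change.

How high is it? The calculation gives a barrier of 42.6 kcal/mol in electronic energy above the minimum at the reactant end of the path at ωB97M-V/def2-TZVP//B3LYP-D3(BJ)/def2-SVP in the gas phase. Beside it stands a barrier of 36.2 kcal/mol in electronic energy above the minimum at the reactant end of the path at B3LYP-D3(BJ)/def2-SVP in the gas phase. The blind forecast of 31.0 kcal/mol for the barrier in electronic energy above the minimum at the reactant end of the path at B3LYP-D3(BJ)/def2-SVP in the gas phase lies 5.2 kcal/mol under the calculated value. The blind forecast that the transition state would be central holds: the three forming and breaking bonds have made 49% of their change in bond order at the transition state, on average: by that measure (under 40% early, over 60% late) it is central; where it lies on the way, in per cent of the stretch, is another measure.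

Do the bonds change together or one after the other? C5-O3 reaches half of its change at 48% of the stretch of the path in which the bonds change; H2-C2 reaches half of its change at 55% of that stretch; H2-S1 reaches half of its change at 56% of that stretch. On the sequence, the blind forecast that H2-C2 would change before C5-O3 along the path is one that the numbers lean against: they put C5-O3 ahead, though not by enough on every measure for a firm call.

And the profile as a whole? The forecast that the path would run in one stage holds: the path has a single stage.

Now return to H2 and to C5-O3: 97% into the stretch of the path in which the bonds change, the electronic energy at B3LYP-D3(BJ)/def2-SVP in the gas phase stands at 17.8 kcal/mol above the minimum at the reactant end of the path; H2-S1 is 1.35 Å long (bond order 0.92), H2-C2 is 1.99 Å long (0.04), C5-O3 is 2.33 Å long (0.05). At 97% of that stretch the path is not yet at its end: the energy there lies 13.5 kcal/mol above the minimum at the product end of the path. The step has a reaction energy in electronic energy between the minima at the two ends of the path at B3LYP-D3(BJ)/def2-SVP in the gas phase that comes to 4.3 kcal/mol.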